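Start with the bond to make and the bond to break, and read both off the drawing: `C[C@:2]1([CH:6]=O)[CH:7]=[CH:4][CH:1]=[C:9]1C1CCC1>>C[C:2]1=[C:9](C2CCC2)[CH:1]=[CH:4][C@@H:7]1[CH:6]=O`. As drawn, from left to right, this step is a [1,5]-sigmatropic shift of an acyl group around a cyclopentadiene ring. C6-C7 forms and C6-C2 breaks.

C6 is the carbon of the formyl group: it bears one hydrogen and a double bond to oxygen, and both are drawn the same on each side of the arrow. In the reactant this group stands on C2. The ring of the reactant is made of five carbons, C2, C7, C4, C1 and C9, and C2 is its one saturated member. C2 bears four carbons: the methyl group, the formyl carbon C6, and its two ring neighbours, C7 and C9. That makes C2 a quaternary stereocentre, the one stereocentre of the reactant. The other four ring atoms carry two double bonds, one between C7 and C4 and one between C1 and C9, joined by the single bond C4-C1. C7, C4 and C1 each bear one hydrogen. C9 bears the cyclobutyl group, a four-membered ring attached by a single bond and drawn unchanged on both sides.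

C7 is a direct ring neighbour of C2, and the formyl group ends up on that neighbour. Four ring bonds change their order. C2-C9 rises to a double bond. C4-C1 rises to a double bond. C7-C4 drops to a single bond. C1-C9 drops to a single bond.

Reactant and product are isomers. In the product, C7 is the saturated ring carbon and the new stereocentre, with the formyl group and one hydrogen on it, while the methyl group on C2 and the cyclobutyl group on C9 now stand on the two ends of one double bond.

Both barriers count from the reactant at its lowest located minimum, at B3LYP-D3(BJ)/def2-SVP, with geometries and harmonic frequencies of that level, as an ideal gas at 298.15 K and 1 atm; in this class one molecule passes through the saddle point. A Gibbs free energy of activation adds to the electronic barrier the changes in zero-point energy, thermal enthalpy and, times minus the temperature, entropy. 14.8 kcal/mol in electronic energy, 14.3 kcal/mol in free energy: a correction of -0.5 kcal/mol. Four in five of 145 counted reactions of the class show a correction from -1.4 kcal/mol to +0.1 kcal/mol, median -0.6 kcal/mol; here it lies inside that range. Taking 0.6 kcal/mol off the electronic barrier of each of these reactions gave the one in free energy to within 0.8 kcal/mol in at least four cases in five: the margin to keep. What the median correction gives here, 14.2 kcal/mol, misses the computed 14.3 kcal/mol by 0.1 kcal/mol: inside the margin.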